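`CC(=O)[N-:2][N+:4](C)=[CH2:7].C[C:9](C#N)=[CH2:6]`

The forecaster reasoned that a three-atom unit running from C7 through N4 to N2 would add across the double bond of the alkene in a single event, closing a five-membered ring. We can follow that on the board from the drawings alone. One molecule has a methylene carbon doubly bonded to a positively charged nitrogen that bears a methyl group, and next to it a negatively charged nitrogen bearing an acetyl group. The other is an alkene with an unsubstituted methylene end, whose second carbon bears a methyl group and a cyano group. To fix the names, partner A is `[CH2:7]=[N+:4](C)[N-:2]C(C)=O`, which bears N2, N4 and C7, and partner B is `[CH2:6]=[C:9](C)C#N`, which bears C6 and C9. In the product C7-C6 is a new bond, N2-C9 is a new bond, and the ring holds two nitrogens and three carbons.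

How did the reasoning go on from there? The forecaster argued that C7 should be the electrophilic end of the three-atom unit, since it sits on the positively charged nitrogen. It reasoned that N2 should be a weakened nucleophile because the acetyl group would spread its lone pair into the carbonyl. On the alkene, the forecaster mistakenly judged that C6 should carry the greatest electron density for attack, when the cyano group in fact makes that carbon the electrophilic end; it also judged that C9 should be the harder carbon to reach with its methyl and cyano groups. From both lines the forecaster concluded that the carbon-carbon contact should be the tighter of the two at the saddle point, and that the nitrogen-carbon contact should still be the wider one. For the energy, the forecaster thought that a charge-separated unit meeting an alkene activated by a nitrile should pay a moderate price. It expected the saddle point to come early on the way, with both new bonds still long and the ring not yet made.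

Now we turn to the optimised endo saddle point and begin with the geometry. Between the two methylene carbons the calculation finds C7-C6 at 2.02 Å at the transition state. The forecast of 2.15 Å for C7-C6 is 0.13 Å longer than the calculated value and counts as a hit. At the other end of the ring, the computed structure has N2-C9 at 2.69 Å. On this nitrogen-carbon distance, the forecast of 2.50 Å for N2-C9 is 0.19 Å shorter than the calculated value. For reference, the finished ring shows C7-C6 at 1.54 Å at the product end of the path and N2-C9 at 1.49 Å.

Distances are one way to ask how far the two bonds have come, and the electron count between the atoms is another. A word on definitions is due here: by bond order is meant the Wiberg bond order in the IAO basis, by charge the IAO charge, at B3LYP-D3(BJ)/def2-SVP. In that measure, the bond order of C7-C6 at the transition state, 0.48, is larger than that of N2-C9, 0.15. The motion along the reaction coordinate can be asked the same thing, and the saddle point has a single imaginary frequency of 435i cm-1. Within that mode, of the stretching of the two forming bonds in the imaginary mode, C7-C6 makes up 93%. Set against the product, C7-C6 has covered 48% of the way to its product bond order at the transition state, and N2-C9 has covered 16% of the way to its product bond order. We can also write on the board that on average the two forming bonds stand at 32% of their change in bond order. Where does that place the saddle point on the path? The blind forecast that the transition state would be early holds: the transition state is early.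

The energy is left. Before we write one down we note the convention: the level is B3LYP-D3(BJ)/def2-TZVP//B3LYP-D3(BJ)/def2-SVP in the gas phase and the energies are given in electronic energy, unless something else is named; a barrier is counted from the separated molecules. Across the whole step the computation returns a -33.9 kcal/mol reaction energy in electronic energy between the separate, relaxed molecules of the two sides at B3LYP-D3(BJ)/def2-TZVP//B3LYP-D3(BJ)/def2-SVP in the gas phase. The climb to the saddle point comes out as a barrier of 6.8 kcal/mol in electronic energy above the separated molecules at B3LYP-D3(BJ)/def2-TZVP//B3LYP-D3(BJ)/def2-SVP in the gas phase. As to that height, the blind forecast of 11.0 kcal/mol for the barrier in electronic energy above the separated molecules at B3LYP-D3(BJ)/def2-TZVP//B3LYP-D3(BJ)/def2-SVP in the gas phase lies 4.2 kcal/mol over the calculated value. This step's reaction energy is better taken from ωB97M-V/def2-TZVP, which on the same geometries gives -45.3 kcal/mol.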